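Let us put the reactant on the board, `Br[C:5](=[CH2:9])/[CH:3]=[CH:7]\[CH3:1]`, and read what sits where. C5 carries the bromine and a terminal methylene group, C9. C5 is joined to C3, C3 is doubly bonded to C7, and C7 carries the methyl group C1, whose hydrogen H1 is the one we follow. The C3 to C7 double bond is drawn with the methyl group and the bromine-bearing carbon on the same side, so the chain from C1 through C7, C3 and C5 to C9 has its two ends within reach of each other.

Now the product, `Br/[C:5]([CH3:9])=[CH:3]/[CH:7]=[CH2:1]`. H1 has left C1 and is bonded to C9. In bond terms: H1-C1 breaks and H1-C9 forms. The carbon skeleton answers along the chain. C1-C7 rises to a double bond, C7-C3 drops to a single bond, C3-C5 rises to a double bond, and C5-C9 drops to a single bond. The bromine stays on C5 throughout; what was a methylene group beside it is a methyl group in the product, and what was a methyl group on C7 is a terminal methylene group. Written as a whole, the step is `Br[C:5](=[CH2:9])/[CH:3]=[CH:7]\[CH3:1]>>Br/[C:5]([CH3:9])=[CH:3]/[CH:7]=[CH2:1]`.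

The saddle point and the minima on both sides were optimised at B3LYP-D3(BJ)/def2-SVP, and every other level we discuss is a single point on those structures. What we want to know is this: how high is the barrier for moving H1 across, and by how much does the number differ when we take these same structures to another level?

Before any energy goes on the board we fix our convention: barriers are counted from the reactant at its lowest located minimum; unless something else is named they are given in electronic energy, in the gas phase, at B3LYP-D3(BJ)/def2-SVP.

For the hydrogen shift, the geometry's own level yields a barrier of 33.0 kcal/mol in electronic energy above the reactant at its lowest located minimum at B3LYP-D3(BJ)/def2-SVP in the gas phase. We then go through the remaining levels, one name after another, and find that the barrier in electronic energy above the reactant at its lowest located minimum in the gas phase, always with the saddle point and the minima on both sides as optimised at B3LYP-D3(BJ)/def2-SVP, comes to 33.0 kcal/mol at B3LYP-D3(BJ)/def2-SVP, 35.2 kcal/mol at B3LYP/6-31G(d), 33.6 kcal/mol at B3LYP/def2-SVP, 34.6 kcal/mol at B3LYP-D3(BJ)/6-31G(d), 34.6 kcal/mol at B3LYP-D3(BJ)/def2-TZVP and 36.8 kcal/mol at ωB97X-D/def2-TZVP.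

What of the two sides of the step, the reactant against the product? Here we obtain a reaction energy of -3.8 kcal/mol in electronic energy between the separate, relaxed molecules of the two sides at B3LYP-D3(BJ)/def2-SVP in the gas phase. At the last level of our series the calculation finds a reaction energy of -3.0 kcal/mol in electronic energy between the separate, relaxed molecules of the two sides at ωB97X-D/def2-TZVP//B3LYP-D3(BJ)/def2-SVP in the gas phase.

Now the shifts against the geometry's own level, in the same order. To begin, going from B3LYP-D3(BJ)/def2-SVP to B3LYP/6-31G(d)//B3LYP-D3(BJ)/def2-SVP, in electronic energy in the gas phase, raises the barrier, counted from the reactant at its lowest located minimum, by 2.2 kcal/mol. Next, going from B3LYP-D3(BJ)/def2-SVP to B3LYP/def2-SVP//B3LYP-D3(BJ)/def2-SVP, in electronic energy in the gas phase, moves the barrier, counted from the reactant at its lowest located minimum, by 0.6 kcal/mol, which counts as about the same. Then, going from B3LYP-D3(BJ)/def2-SVP to B3LYP-D3(BJ)/6-31G(d)//B3LYP-D3(BJ)/def2-SVP, in electronic energy in the gas phase, raises the barrier, counted from the reactant at its lowest located minimum, by 1.6 kcal/mol. With the triple-zeta set, going from B3LYP-D3(BJ)/def2-SVP to B3LYP-D3(BJ)/def2-TZVP//B3LYP-D3(BJ)/def2-SVP, in electronic energy in the gas phase, raises the barrier, counted from the reactant at its lowest located minimum, by 1.6 kcal/mol. And at the end of the series, going from B3LYP-D3(BJ)/def2-SVP to ωB97X-D/def2-TZVP//B3LYP-D3(BJ)/def2-SVP, in electronic energy in the gas phase, raises the barrier, counted from the reactant at its lowest located minimum, by 3.8 kcal/mol.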